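`C[C:2](=O)[C@:8]1(C)[CH:5]=[CH:1][C:3](C=O)=[CH:9]1`

Start with what sits where on the five-carbon ring. C8 is quaternary: it carries a methyl group and an acetyl group whose carbonyl carbon is C2. Its ring neighbour C5 carries one hydrogen, and C3 carries a formyl group. The step as drawn is `C[C:2](=O)[C@:8]1(C)[CH:5]=[CH:1][C:3](C=O)=[CH:9]1>>C[C:2](=O)[C@H:5]1[C:8](C)=[CH:9][C:3](C=O)=[CH:1]1`. On the right-hand side C5 carries the hydrogen and the acetyl group, and C8 keeps its methyl group. So C2-C5 forms and C2-C8 breaks. In the ring, C8-C9 rises to a double bond and C1-C3 rises to a double bond, while C5-C1 drops to a single bond and C3-C9 drops to a single bond.

As drawn, from left to right, this step is a [1,5]-sigmatropic shift of an acyl group around a cyclopentadiene ring.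

From the structures one would expect an acetyl group to walk readily, since its carbonyl pi system should overlap with the ring pi system as C2 crosses from C8 to C5. The forecaster reasoned that this overlap would hold the barrier down. It expected the shift to release energy, since a hydrogen-bearing centre would replace quaternary C8 and the methyl group would end up on a double bond. That release should make the transition state early and close to the reactant. The forecaster concluded that C2-C8 would change before C2-C5. It expected one continuous stage because the changes would be coupled through a single bridging transition state.

Now for the calculation. From here on, the level is B3LYP-D3(BJ)/def2-SVP in the gas phase and the energies are given in electronic energy, unless something else is named; a barrier is counted from the minimum at the reactant end of the path. Also, the bond orders are of Wiberg's kind, in the IAO basis.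

Take C2 and its two bonds, to C8 and to C5. 50% into the stretch of the path in which the bonds change, the electronic energy at B3LYP-D3(BJ)/def2-SVP in the gas phase stands at 18.7 kcal/mol above the minimum at the reactant end of the path; C2-C5 is 1.95 Å long (bond order 0.38), C2-C8 is 1.95 Å long (0.41).

Where does the transition state lie? The transition state lies at 51% of the stretch of the path in which the bonds change. On its position, the blind forecast that the transition state would be early does not hold: judged by how far the bond changes have come at the transition state, 50% on average (under 40% early, over 60% late), the transition state is central; the per cent of the stretch says where it lies on the way, which is another measure.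

How high is the climb? The climb comes out as a barrier of 21.9 kcal/mol in electronic energy above the minimum at the reactant end of the path at ωB97M-V/def2-TZVP//B3LYP-D3(BJ)/def2-SVP in the gas phase. The path's own figure is a barrier of 18.7 kcal/mol in electronic energy above the minimum at the reactant end of the path at B3LYP-D3(BJ)/def2-SVP in the gas phase. The blind forecast of 23.0 kcal/mol for the barrier in electronic energy above the minimum at the reactant end of the path at B3LYP-D3(BJ)/def2-SVP in the gas phase came out 4.3 kcal/mol too high.

In what sequence do C2-C8 and C2-C5 change? C2-C8 reaches half of its change at 47% of the stretch of the path in which the bonds change, and C2-C5 reaches half of its change at 55% of that stretch. The blind forecast that C2-C8 would change before C2-C5 along the path has the numbers leaning in its favour: they put C2-C8 ahead, though not by enough on every measure for a firm call. As for the shape of the path, the forecast that the path would run in one stage holds: along the path the bonds change in one stage.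

Next, look again at C5 and its bond to C2. 73% into the stretch of the path in which the bonds change, the electronic energy at B3LYP-D3(BJ)/def2-SVP in the gas phase stands at 10.3 kcal/mol above the minimum at the reactant end of the path; C2-C5 is 1.68 Å long (bond order 0.76), C2-C8 is 2.16 Å long (0.12).

The point at 73% of that stretch is not the path's end: its energy stands 11.4 kcal/mol above the minimum at the product end of the path. The step comes with a -1.1 kcal/mol reaction energy in electronic energy between the minima at the two ends of the path at B3LYP-D3(BJ)/def2-SVP in the gas phase.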